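Bonds to keep straight in `CO[C:9](=[CH2:5])[N-:1][N+:4]#[C:3]C1OCCO1>>CO[C:9]1=[N:1][N:4]=[C:3](C2OCCO2)[CH2:5]1`: C3-C5 forms, and nothing is drawn as breaking. Around that new bond the drawing rearranges. C9-C5 drops to a single bond, N1-C9 rises to a double bond, and C3-N4 is drawn triple on the left and double on the right. As drawn, from left to right, this step is a 1,5-electrocyclisation of an N-vinyl nitrile imine.

Reading the left side atom by atom: C9 carries the methoxy group and is joined by a double bond to the methylene end, C5. C9 is also bonded to N1, which bears the formal minus charge. N4 bears the formal plus charge, and C3, at the other end of the chain, carries a five-membered ring with two oxygens. That ring is drawn the same on both sides. The new bond joins the two ends of the chain C5, C9, N1, N4, C3, so a ring of five atoms closes, and the product is drawn with no formal charges.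

Geometries: the saddle point and the minima on both sides were optimised at B3LYP-D3(BJ)/def2-SVP, in the gas phase. The other two levels are single points on those geometries. Open questions for later me: how high is the barrier to joining C3 and C5 at each level, what is the reaction energy at each, and how far does each barrier stand from the one at the geometry's own level?

Convention for all that comes next: unless something else is named, an energy here is an electronic energy at B3LYP-D3(BJ)/def2-SVP in the gas phase and a barrier is counted from the reactant at its lowest located minimum. Joining C3 to C5 costs a barrier of 14.7 kcal/mol at B3LYP-D3(BJ)/def2-SVP in the gas phase, in electronic energy, above the reactant at its lowest located minimum. A single point on the same saddle point and minima gives a barrier of 16.0 kcal/mol at B3LYP/6-31G(d)//B3LYP-D3(BJ)/def2-SVP in the gas phase, in electronic energy, above the reactant at its lowest located minimum. The remaining level comes to a barrier of 14.1 kcal/mol at ωB97X-D/6-311+G(d,p)//B3LYP-D3(BJ)/def2-SVP in the gas phase, in electronic energy, above the reactant at its lowest located minimum.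

Now the closed ring against the open chain. The geometry's own level gives a reaction energy of -45.7 kcal/mol at B3LYP-D3(BJ)/def2-SVP in the gas phase, in electronic energy, between the reactant and the product, each at its lowest located minimum. The next single point has a reaction energy of -48.3 kcal/mol at B3LYP/6-31G(d)//B3LYP-D3(BJ)/def2-SVP in the gas phase, in electronic energy, between the reactant and the product, each at its lowest located minimum. The remaining level comes to a reaction energy of -55.4 kcal/mol at ωB97X-D/6-311+G(d,p)//B3LYP-D3(BJ)/def2-SVP in the gas phase, in electronic energy, between the reactant and the product, each at its lowest located minimum.

Back to the barrier, level against level, in the same order. With B3LYP-D3(BJ)/def2-SVP as the reference, B3LYP/6-31G(d)//B3LYP-D3(BJ)/def2-SVP gives a barrier, counted from the reactant at its lowest located minimum, that is 1.3 kcal/mol higher, in electronic energy in the gas phase. For the remaining level, with B3LYP-D3(BJ)/def2-SVP as the reference, ωB97X-D/6-311+G(d,p)//B3LYP-D3(BJ)/def2-SVP moves the barrier, counted from the reactant at its lowest located minimum, by no more than 0.6 kcal/mol, in electronic energy in the gas phase: the two values count as about the same.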